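The question is what `C[C:4](C)=[N+:8]=[N-:1].CS/[CH:2]=[CH:3]/C>>CS[C@@H:2]1[N:1]=[N:8][C:4](C)(C)[C@H:3]1C` makes of its two molecules, bond by bond. Two methyl groups sit on C4 of the diazo compound `C[C:4](C)=[N+:8]=[N-:1]`, and the alkene `C/[CH:3]=[CH:2]/SC` carries a methylsulfanyl group on C2 and a methyl group on C3, drawn trans across its double bond. The step drawn here, read from left to right, is a 1,3-dipolar cycloaddition of a diazo compound to an alkene. On the left side, C4 is double-bonded to N8, N8 is double-bonded to the terminal N1, and the drawing places a formal positive charge on N8 and a formal negative charge on N1. The second molecule on that side has its double bond between C2 and C3. On the right side stands one molecule, `CS[C@@H:2]1[N:1]=[N:8][C:4](C)(C)[C@H:3]1C`, a ring of five atoms in the order C2, N1, N8, C4, C3, with a double bond between N1 and N8 and no formal charge on either atom. New on the product side are C4-C3 and N1-C2. C4-N8 drops to a single bond, and C3-C2 drops to a single bond. C2 and C3 are both stereocentres in the product as drawn.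

All energies are electronic energies in the gas phase; the two levels differ in how the energy is computed, not in the structures: the geometries are those of B3LYP-D3(BJ)/def2-SVP; by reaction energy is meant the difference between the separate, relaxed molecules of the two sides. From M06-2X/def2-TZVP to ωB97M-V/def2-TZVP this step's reaction energy goes from -37.9 kcal/mol to -42.3 kcal/mol, a shift of -4.4 kcal/mol. Over 719 counted steps of this class, the median shift is -4.3 kcal/mol and eight of ten fall between -4.9 kcal/mol and -3.6 kcal/mol; this step, one of those counted, lies inside that span. For a further step of this class, its reaction energy at M06-2X/def2-TZVP less 4.3 kcal/mol stands for the one at ωB97M-V/def2-TZVP, usually to within 0.7 kcal/mol (how far that span reaches from its median); that margin is on the change of level alone. Applied to this step, the rule turns -37.9 kcal/mol into -42.2 kcal/mol (less 4.3 kcal/mol); the value computed at ωB97M-V/def2-TZVP is -42.3 kcal/mol, a gap of 0.1 kcal/mol, inside the margin.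

How often such an estimate holds was counted on some computed cases of the class; for further cases it may hold less often.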